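Begin at the reactant end of the path, before any bond has started to change. Look at the reaction as drawn: `C[C+]([CH:2]=[CH2:5])/[CH:8]=[CH:4]/Cl>>CC1=[CH:8][C@@H:4](Cl)[CH2:5][CH+:2]1`. As drawn, from left to right, this step is a 4 pi electrocyclic ring closure of a pentadienyl cation.

What is the reactant? Take `C[C+]([CH:2]=[CH2:5])/[CH:8]=[CH:4]/Cl` and walk along its carbon chain, and you meet five carbons in a row: C5, C2, an unlabelled central carbon, C8 and C4. C5 is a methylene end, joined by a double bond to C2. C2 carries one hydrogen and is singly bonded to the central carbon. That central carbon holds the formal positive charge, and it also bears a methyl group. On its other side stands C8, which carries one hydrogen and is joined by a double bond to C4. C4 is the other end of the chain, and it bears one hydrogen and a chlorine atom. Is that everything on the chain? Yes: the methyl group and the chlorine atom are the only substituents, and every other position holds hydrogen.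

Now look at the other side of the arrow. The product `CC1=C[C@@H](Cl)C[CH+]1` is a ring of five carbons, and the methyl group and the chlorine atom are both still there.

Which bonds change on the way? C5-C4 forms, and this new bond joins the two ends of the chain. C5-C2 drops to a single bond. C8-C4 drops to a single bond as well. In the product as drawn, the ring double bond lies between C8 and the carbon with the methyl group, and the formal positive charge stands on C2, which keeps its one hydrogen.

What does each reacting atom bear? At one end of the new bond, C4 holds the chlorine atom and one hydrogen, and the product draws it as a stereocentre. At the other end, C5 holds two hydrogens and is a ring methylene in the product. Next to these two atoms stand C2 and C8, each with one hydrogen. The methyl group sits on the central carbon, between C2 and C8.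

A bond's progress is the share made of its change in Wiberg bond order from end to end of the path; the energies, electronic, in the gas phase, at B3LYP-D3(BJ)/def2-SVP, count from the minimum at the reactant end of the path. The barrier comes to 11.6 kcal/mol, the reaction energy to -5.7 kcal/mol. The saddle point has C5-C4 at 2.10 Å (bond order 0.43). There the forming bond has come 41% of its way; in its class, 180 steps computed alike, the median is 29% and eight of ten lie between 21% and 43%: this step lies inside that span. Of these steps the half with a reaction energy of -21.1 kcal/mol or under has its saddle points at a median of 25%, the other half at 38%: in this class the bonds have come less far at the saddle points of the more downhill steps; this step is of the less downhill half. Its class beside two others computed alike, in the order of their median reaction energies; each gives that median and the median of how far the bonds have come at the saddle points: 180 steps of the kind a hydride shift from boron to carbon in the Lewis adduct of a borane and a carbonyl compound: -37.6 kcal/mol, 11%; this step's own class, 180 steps: -21.1 kcal/mol, 29%; 114 steps of the kind a retro-Diels-Alder loss of an alkene from a bicyclooctadiene to an arene: -5.2 kcal/mol, 51%. In this step's class the bonds have come within 14 points of the class's median in eight of ten or more of the steps: so much to allow for on a next step of the class; less far the more downhill that next step is.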